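Which bonds have to be made and broken in `C[C:7](=[CH2:4])[O:8][CH2:5]/[CH:2]=[CH:3]/c1cccc(Cl)c1>>C[C:7]([CH2:4][C@@H:3](c1cccc(Cl)c1)[CH:2]=[CH2:5])=[O:8]`? C4, the methylene end on C7, has to bond to C3, the carbon that carries the chlorophenyl ring, so C4-C3 forms; on the other side of the molecule, O8-C5 breaks. In the same step C7-O8 rises to a double bond and C5-C2 rises to a double bond, while C4-C7 drops to a single bond and C2-C3 drops to a single bond. The step drawn here, read from left to right, is a Claisen-type [3,3]-sigmatropic rearrangement of an allyl vinyl or allyl aryl ether, sulfide or amine.

A sceptic asks next where any energy for this step comes from. The saddle point and the minima on both sides were optimised at B3LYP-D3(BJ)/def2-SVP, in gas phase. At the saddle point the reacting atoms form a ring of six atoms, in a chair. Every other level named here is a single point on those structures. So what has to be known is plain: how high is the barrier at the geometry's own level, how far does the number differ at the others, and what becomes of the reaction energy?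

Unless something else is named, barriers are counted from the reactant at its lowest located minimum and given in electronic energy, in the gas phase, at B3LYP-D3(BJ)/def2-SVP. The climb to the saddle point comes out as a barrier of 27.5 kcal/mol above the reactant at its lowest located minimum, in electronic energy at B3LYP-D3(BJ)/def2-SVP in the gas phase. For the step as a whole the calculation has a -15.0 kcal/mol reaction energy between the reactant and the product, each at its lowest located minimum, in electronic energy at B3LYP-D3(BJ)/def2-SVP in the gas phase.

Those two numbers belong to one level. What does M06-2X/6-311+G(d,p) make of the same structures? The single point there yields a barrier of 32.7 kcal/mol above the reactant at its lowest located minimum, in electronic energy at M06-2X/6-311+G(d,p)//B3LYP-D3(BJ)/def2-SVP in the gas phase. The step as a whole comes with a -16.3 kcal/mol reaction energy between the reactant and the product, each at its lowest located minimum, in electronic energy at M06-2X/6-311+G(d,p)//B3LYP-D3(BJ)/def2-SVP in the gas phase. From B3LYP-D3(BJ)/def2-SVP to M06-2X/6-311+G(d,p)//B3LYP-D3(BJ)/def2-SVP the barrier, counted from the reactant at its lowest located minimum, rises by 5.2 kcal/mol; both barriers are in electronic energy in the gas phase.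

Keep that functional, change the basis set, and ask again: what does M06-2X/def2-TZVP give? The saddle point now carries a barrier of 34.2 kcal/mol above the reactant at its lowest located minimum, in electronic energy at M06-2X/def2-TZVP//B3LYP-D3(BJ)/def2-SVP in the gas phase. Reactant and product are separated by a -14.0 kcal/mol reaction energy between the reactant and the product, each at its lowest located minimum, in electronic energy at M06-2X/def2-TZVP//B3LYP-D3(BJ)/def2-SVP in the gas phase. From B3LYP-D3(BJ)/def2-SVP to M06-2X/def2-TZVP//B3LYP-D3(BJ)/def2-SVP the barrier, counted from the reactant at its lowest located minimum, rises by 6.7 kcal/mol; both barriers are in electronic energy in the gas phase.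

Now take another functional with that same basis set: what does ωB97M-V/def2-TZVP give? Its single point yields a barrier of 32.7 kcal/mol above the reactant at its lowest located minimum, in electronic energy at ωB97M-V/def2-TZVP//B3LYP-D3(BJ)/def2-SVP in the gas phase. For the whole step it has a -17.4 kcal/mol reaction energy between the reactant and the product, each at its lowest located minimum, in electronic energy at ωB97M-V/def2-TZVP//B3LYP-D3(BJ)/def2-SVP in the gas phase. From B3LYP-D3(BJ)/def2-SVP to ωB97M-V/def2-TZVP//B3LYP-D3(BJ)/def2-SVP the barrier, counted from the reactant at its lowest located minimum, rises by 5.2 kcal/mol; both barriers are in electronic energy in the gas phase.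

One more question remains, again with that basis set: what does ωB97X-D/def2-TZVP report for the same structures? The saddle point there carries a barrier of 32.9 kcal/mol above the reactant at its lowest located minimum, in electronic energy at ωB97X-D/def2-TZVP//B3LYP-D3(BJ)/def2-SVP in the gas phase. The step as a whole comes with a -17.4 kcal/mol reaction energy between the reactant and the product, each at its lowest located minimum, in electronic energy at ωB97X-D/def2-TZVP//B3LYP-D3(BJ)/def2-SVP in the gas phase. From B3LYP-D3(BJ)/def2-SVP to ωB97X-D/def2-TZVP//B3LYP-D3(BJ)/def2-SVP the barrier, counted from the reactant at its lowest located minimum, rises by 5.4 kcal/mol; both barriers are in electronic energy in the gas phase.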